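Let us put the drawing on the board, because the bonds to make and break can be read straight from it: `C1CC1[N+:4](=[CH2:7])[O-:2].C[C:3](C)=[N:9]C(F)(F)F>>C[C:3]1(C)[O:2][N:4](C2CC2)[CH2:7][N:9]1C(F)(F)F`. Two bonds form, C7-N9 and O2-C3. The double bond C7-N4 of the left partner drops to a single bond, and the double bond N9-C3 of the right partner drops to a single bond. The cyclopropyl group stays on N4, the trifluoromethyl group stays on N9, and the two methyl groups stay on C3, which ends up bonded to O2 and N9.

As drawn, from left to right, this step is a 1,3-dipolar cycloaddition of a nitrone to an imine.

We now take the saddle point between these two sides and the minima on both sides, all optimised at B3LYP-D3(BJ)/def2-SVP. At the saddle point the reacting atoms form a ring of five atoms, and its shape is endo. Every other level we bring in is a single point on those same structures. Two questions are open, and we write them both up. How high is the barrier of this step? And how far does that number differ from level to level?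

The setting, unless another is named: electronic energy, B3LYP-D3(BJ)/def2-SVP, the gas phase, with a barrier measured from the separated molecules.

We start with the level of the geometry itself. For the climb to the saddle point, the calculation finds a barrier of 2.6 kcal/mol above the separated molecules, in electronic energy at B3LYP-D3(BJ)/def2-SVP in the gas phase. For the step as a whole we note a reaction energy of -25.6 kcal/mol between the separate, relaxed molecules of the two sides, in electronic energy at B3LYP-D3(BJ)/def2-SVP in the gas phase.

Now we leave the structures alone and turn to the next entry on our list. What does the saddle point cost there? It carries a barrier of 11.9 kcal/mol above the separated molecules, in electronic energy at B3LYP/6-31G(d)//B3LYP-D3(BJ)/def2-SVP in the gas phase. And the two ends of the step? Between them we write a reaction energy of -18.0 kcal/mol between the separate, relaxed molecules of the two sides, in electronic energy at B3LYP/6-31G(d)//B3LYP-D3(BJ)/def2-SVP in the gas phase. We set this beside our starting number on the board: from B3LYP-D3(BJ)/def2-SVP to B3LYP/6-31G(d)//B3LYP-D3(BJ)/def2-SVP the barrier, counted from the separated molecules, rises by 9.3 kcal/mol; both barriers are in electronic energy in the gas phase.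

One entry on our list remains, again on the same structures. We ask the same two questions of it. The saddle point here carries a barrier of 7.9 kcal/mol above the separated molecules, in electronic energy at ωB97X-D/6-311+G(d,p)//B3LYP-D3(BJ)/def2-SVP in the gas phase. The ends of the step stand apart by a reaction energy of -26.1 kcal/mol between the separate, relaxed molecules of the two sides, in electronic energy at ωB97X-D/6-311+G(d,p)//B3LYP-D3(BJ)/def2-SVP in the gas phase. Once more we place the barrier beside our starting number: from B3LYP-D3(BJ)/def2-SVP to ωB97X-D/6-311+G(d,p)//B3LYP-D3(BJ)/def2-SVP the barrier, counted from the separated molecules, rises by 5.3 kcal/mol; both barriers are in electronic energy in the gas phase.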